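`C[C:7](=[O:5])[C:1](C(F)(F)F)=[C:9]=[O:3].[CH:6]#[CH:10]>>C[c:7]1[o:5][cH:6][cH:10][c:9](=[O:3])[c:1]1C(F)(F)F`

`CC[C:1](=[C:9]=[O:3])[C:7](C)=[O:5].[CH:6]#[CH:10]>>CC[c:1]1[c:9](=[O:3])[cH:10][cH:6][o:5][c:7]1C`

The pair shown is made of two reactions of a single class: from left to right as drawn, a [4+2] cycloaddition of an alpha-oxoketene with an alkyne to a 4H-pyran-4-one each time.

Both the trifluoromethyl member and the ethyl member start from the same alkyne, with C6 and C10 joined by a triple bond, and from a ketene in which C1 is doubly bonded to C9, C9 is doubly bonded to O3, and C1 is singly bonded to C7, the carbonyl carbon of an acetyl group with O5 as its oxygen. The right-hand side of each reaction holds one molecule, a six-membered ring of O5, C6, C10, C9, C1 and C7, with O3 as a carbonyl oxygen outside the ring on C9. Two new bonds appear on that side: O5-C6 forms and C9-C10 forms. No bond breaks. O5-C7 drops to a single bond, C1-C9 drops to a single bond, C7-C1 rises to a double bond, and C6-C10 drops to a double bond. The one group that is changed is the substituent on C1: trifluoromethyl in the trifluoromethyl member, ethyl in the ethyl member. On the left-hand side it stands on the ketene carbon C1, and on the right-hand side on the ring carbon C1 between C7 and C9. On both sides it is attached directly to an atom whose bonds change, and O5-C6 lies further off, across the ring.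

Which member has the lower, that is the more negative, reaction energy is said only for differences above 1.0 kcal/mol; neither the level nor the medium changes: each number is a reaction energy at B3LYP-D3(BJ)/def2-SVP in the gas phase; neither kind of energy has structures of its own: structures and harmonic frequencies are those of B3LYP-D3(BJ)/def2-SVP; for both members the reaction energy is taken between the separate, relaxed molecules of the two sides, right-hand side less left-hand side; in the free energies the temperature is 298.15 K and each molecule is an ideal gas at 1 atm; two molecules end as one in both reactions: translation and rotation are given up for vibration, a loss of entropy that the free energy counts and the electronic energy does not. The reaction energies in electronic energy are -63.4 kcal/mol (the trifluoromethyl member) and -65.9 kcal/mol (the ethyl member), so that the ethyl member lies 2.5 kcal/mol lower. In free energy, -45.9 kcal/mol is computed as the reaction energy of the trifluoromethyl member, -48.0 kcal/mol as that of the ethyl member; the two differ by 2.1 kcal/mol, with the ethyl member the lower. On paper, the ethyl member's reaction forwards and the trifluoromethyl member's backwards add up to an exchange, whose energy is the ethyl member's reaction energy less the trifluoromethyl member's. The trifluoromethyl member's reaction energy shifts by +17.5 kcal/mol between electronic energy and free energy; the ethyl member's shifts by +17.9 kcal/mol; the difference was -2.5 kcal/mol and becomes -2.1 kcal/mol: a change of 0.4 kcal/mol. In this class, where 333 pairs of 229 reactions are counted, by size, reaction energies shift by 18.8 kcal/mol in the median and differences change by 0.5 kcal/mol; eight in ten differences change by no more than 1.1 kcal/mol; a lower member is named in electronic energy in 217 pairs; in free energy that member stays lower in 201, gives way in none, and the call is too close in 16; this pair is part of that count. If the pair is a new one of this class, carry the difference in electronic energy over unchanged; eight times out of ten the difference in free energy lies within 1.1 kcal/mol of that; in 201 of the 217 ranked pairs the lower member stays the same; the 0.5 kcal/mol of a difference compares with 18.8 kcal/mol for a reaction energy on its own: at least double; agreement between the two settings is counted; the accuracy of the harmonic treatment is a separate matter. For this pair the rule is off by 0.4 kcal/mol, a miss within the 1.1 kcal/mol that covers eight pairs in ten; the ethyl member stays the lower member, in electronic energy and in free energy.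

How often such an estimate holds was counted on some computed cases of the class; for further cases it may hold less often.

B3LYP-D3(BJ)/def2-SVP puts the electronic reaction energies too low: on the same geometries ωB97M-V/def2-TZVP gives -56.4 kcal/mol for the trifluoromethyl member and -59.3 kcal/mol for the ethyl member.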